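On seeing the structures, the forecaster reasoned that the sulfonyl group on the azide should drain it of electrons. The step as drawn runs `O=S(=O)(c1ccccc1)[N:7]=[N+:9]=[N-:6].C/[CH:2]=[CH:1]\CC#N>>C[C@@H:2]1[N:6]=[N:9][N:7](S(=O)(=O)c2ccccc2)[C@@H:1]1CC#N`. As drawn, from left to right, this step is a 1,3-dipolar cycloaddition of an azide to an alkene. Partner A is `[N-:6]=[N+:9]=[N:7]S(=O)(=O)c1ccccc1`, which bears N6, N7 and N9, and partner B is `C/[CH:2]=[CH:1]\CC#N`, which bears C1 and C2. N7 carries the sulfonyl group and N6 is the terminal nitrogen of the chain, with N9 between them. C1 carries the cyanomethyl group and C2 carries the methyl group, and the two carbons are joined by the double bond. Two bonds form, N7-C1 and N6-C2, so the azide chain and the two alkene carbons close into a ring of five atoms.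

The forecaster judged that the methyl and cyanomethyl groups would leave the alkene roughly neutral or slightly donating. It reasoned that the alkene's filled orbital should feed the azide's empty orbital. It mistakenly reasoned that N7 would have the larger coefficient in that empty orbital, though in an azide the terminal nitrogen has it, and so concluded that N7-C1 should be the shorter of the two new bonds at the transition state. The forecaster expected N6-C2 to be the longer one, for the same mistaken reasons of orbital size and because it wrongly took C2 for the more substituted end, though C1 and C2 are equally substituted. How high should the barrier be? The forecaster judged that the azide should be a fairly reactive partner, and it expected the cis alkene to be a sluggish one with nothing to activate it. It reasoned that the barrier should reflect both. Both new bonds should be partly formed at the transition state and short of their final lengths, so the forecaster pictured that point as central.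

The calculation finds that the path has a single stage, with a saddle point showing a single imaginary frequency of 337i cm-1. N7-C1 makes up 33% of the stretching of the two forming bonds in the imaginary mode, and N6-C2 makes up 67% of the stretching of the two forming bonds in the imaginary mode. The optimised structure has N7-C1 measuring 2.16 Å at the transition state. The forecast of 2.15 Å for N7-C1 is 0.01 Å shorter than the calculated value and counts as a hit. At the terminal nitrogen the saddle point has N6-C2 measuring 2.12 Å. The forecast of 2.35 Å for N6-C2 is 0.23 Å longer than the calculated value. The finished ring has N7-C1 measuring 1.47 Å at the product end of the path and N6-C2 measuring 1.49 Å.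

Charges are IAO charges and bond orders are Wiberg bond orders in the IAO basis, at B3LYP-D3(BJ)/def2-SVP. The saddle point shows N7-C1 with a bond order of 0.29 at the transition state and N6-C2 with a bond order of 0.37. Next to them the same structure has N7-N9 with a bond order of 1.38, N6-N9 with a bond order of 2.09 and C1-C2 with a bond order of 1.51. N7-C1 has covered 30% of the way to its product bond order, and N6-C2 has covered 38% of the way to its product bond order. The two forming bonds have made 34% of their change in bond order on average. On where the saddle point lies along the path, the blind forecast that the transition state would be central does not hold: the saddle point is early.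

Now for the energy. Unless something else is named, an energy here is an electronic energy at PBE0-D3(BJ)/def2-TZVP on geometries from B3LYP-D3(BJ)/def2-SVP in the gas phase, and a barrier is counted from the complex of the two partners. Of the two partners, the electronic distortion energy of partner A at B3LYP-D3(BJ)/def2-SVP in the gas phase, 26.7 kcal/mol, is larger than that of partner B, 8.2 kcal/mol. Set against these stands an electronic interaction energy of -25.0 kcal/mol between the two distorted partners at the transition state at B3LYP-D3(BJ)/def2-SVP in the gas phase. End to end, the step comes with a -24.0 kcal/mol reaction energy in electronic energy between the minima at the two ends of the path at PBE0-D3(BJ)/def2-TZVP//B3LYP-D3(BJ)/def2-SVP in the gas phase. For the height above the complex, five methods can be laid side by side. With the saddle point and the minima on both sides kept as optimised at B3LYP-D3(BJ)/def2-SVP, the barrier in electronic energy above the complex of the two partners in the gas phase comes to 19.8 kcal/mol at B3LYP-D3(BJ)/def2-SVP, 17.5 kcal/mol at B3LYP-D3(BJ)/6-31G(d), 26.6 kcal/mol at M06-2X/def2-TZVP, 23.0 kcal/mol at ωB97X-D/6-311+G(d,p) and 20.9 kcal/mol at PBE0-D3(BJ)/def2-TZVP. The blind forecast of 22.0 kcal/mol for the barrier in electronic energy above the complex of the two partners at PBE0-D3(BJ)/def2-TZVP//B3LYP-D3(BJ)/def2-SVP in the gas phase lies 1.1 kcal/mol over the calculated value and counts as a hit.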